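The forecaster's first thought goes to this drawing: `C1CCC2(OC(=O)C(c3c(cc(C)cc3C)C)=C2/[C:4](=[CH:1]/CC)[O:5][CH2:9][CH:3]=[CH2:8])C1>>[CH2:8]([C@H:1]([C:4](=[O:5])C1=C(c2c(cc(cc2C)C)C)C(=O)OC21CCCC2)CC)[CH:3]=[CH2:9]`. In kind, the step is the Claisen rearrangement of an allyl enol ether.

I read the atoms off the drawing. In the reactant, C1 and C4 are joined by a double bond. C1 carries an ethyl group. C4 carries O5 and the lactone ring. That ring holds a mesityl group and a spiro cyclopentane. O5 is bonded to C9, C9 to C3, and C3 has a double bond to C8. The chain runs C1, C4, O5, C9, C3, C8. C9-O5 breaks and C8-C1 forms. C4-C1 drops to a single bond, and O5-C4 becomes a double bond. C3-C9 rises to a double bond, and C8-C3 turns into a single bond. The product is a ketone at C4 with a terminal alkene at C3-C9.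

Now the forecaster's reasoning. The forecaster reasoned that the butenolide ring on C4 would act as a conjugated acceptor. It expected that group to stabilise a polarised transition state. The forecaster pictured enolate character on the oxygen-bearing fragment and cationic character on the allyl fragment. That stabilisation should lower the barrier. The forecaster reasoned that the spiro cyclopentane and the mesityl group press on the enol ether. That pressure should ease as C4 moves toward a planar ketone, and this should help as well. The ethyl group on C1 should add slight hindrance, but it should also stabilise through donation. The reactant might also have to give up some conjugation. The forecaster concluded that the lowering would win on balance.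

For the geometry, the forecaster expected a loose, dissociative transition state. It reasoned that bond breaking would have gone further than bond formation. The acceptor should favour this further. The forecaster expected C9-O5 to be stretched and C8-C1 to stay long.

I turn to the calculation. The origin of the structures and energies is OrbMol v2 (a neural network potential). Energies are gas-phase electronic energy, counted from the minimum on the reactant side.

The step has a reaction energy of -14.5 kcal/mol, between the path's two minima. The climb comes out as a barrier of 29.0 kcal/mol, and the blind forecast of 26.0 kcal/mol for the barrier came out 3.0 kcal/mol too low. The path started from a single initial conformer.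

Next, the bonds. Wiberg bond orders stem from GFN2-xTB. Around C4 I read a C4-C1 bond order of 1.38 in the transition state and an O5-C4 bond order of 1.34. Around C3 I read a C3-C9 bond order of 1.36 and a C8-C3 bond order of 1.51.

Now the breaking bond. The calculation gives C9-O5 of length 1.44 Å at the start of the path. Against it stands C9-O5 measuring 1.84 Å at the transition state, with a C9-O5 bond order of 0.49. The forecast of 1.98 Å for C9-O5 turned out 0.14 Å too long.

The forming bond remains. Its reference is C8-C1 measuring 1.55 Å at the end of the path. Against it stands C8-C1 measuring 2.14 Å at the saddle point, with a C8-C1 bond order of 0.38. The guess of 2.30 Å for C8-C1 turned out 0.16 Å too long. The potential was built to copy ωB97M-V in def2-TZVPD. A correction fitted to DFT on related steps lowered the energy of the saddle point by three tenths of a kcal/mol.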